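How far does the barrier of this step differ from one level of theory to another?

Let us start with the drawing: `FC(F)(F)[C:3]#[N+:4][S-:6].FC(F)(F)[N:5]=[CH2:7]>>FC(F)(F)[C:3]1=[N:4][S:6][N:5](C(F)(F)F)[CH2:7]1`. In the left-hand molecule, C3 carries a trifluoromethyl group and is triply bonded to N4, which bears a positive formal charge. S6 is attached to N4 and bears a negative formal charge. In the other molecule, N5 carries the second trifluoromethyl group and is doubly bonded to C7, a methylene end. The step drawn here, read from left to right, is a 1,3-dipolar cycloaddition of a nitrile sulfide to an imine. This way round is computed here as a rival to the other one; whether partners of these two kinds take it in an experiment is not said here.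

Now trace the atoms. C3-C7 forms between the two carbons, and S6-N5 forms between the sulfur and the imine nitrogen. That closes a ring of five atoms: C3, N4, S6, N5 and C7. C7-N5 drops to a single bond, and C3-N4, triple as drawn on the left, is double as drawn on the right.

The saddle point of this step and the minima on both sides were optimised at B3LYP-D3(BJ)/def2-SVP. Each of the other levels is a single point on those geometries. That leaves three questions. How high is the barrier at each level? What reaction energy does each level give? And how far does each barrier stand from the one at the geometry's own level?

Let me fix the convention: unless something else is named, an energy here is an electronic energy at B3LYP-D3(BJ)/def2-SVP in the gas phase, and a barrier is counted from the separated molecules. Our reference is a 3.0 kcal/mol barrier in electronic energy above the separated molecules at B3LYP-D3(BJ)/def2-SVP in the gas phase. Taking the single points in turn, the calculation arrives at a 6.9 kcal/mol barrier in electronic energy above the separated molecules at ωB97X-D/def2-SVP//B3LYP-D3(BJ)/def2-SVP in the gas phase. Next comes a 7.4 kcal/mol barrier in electronic energy above the separated molecules at ωB97M-V/def2-TZVP//B3LYP-D3(BJ)/def2-SVP in the gas phase. The third single point yields a 6.7 kcal/mol barrier in electronic energy above the separated molecules at M06-2X/6-31G(d)//B3LYP-D3(BJ)/def2-SVP in the gas phase.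

Now look at the two ends of the path, the separated molecules and the ring. The reference here is a reaction energy of -40.0 kcal/mol in electronic energy between the separate, relaxed molecules of the two sides at B3LYP-D3(BJ)/def2-SVP in the gas phase. The first single point yields a reaction energy of -47.0 kcal/mol in electronic energy between the separate, relaxed molecules of the two sides at ωB97X-D/def2-SVP//B3LYP-D3(BJ)/def2-SVP in the gas phase. The second brings a reaction energy of -50.1 kcal/mol in electronic energy between the separate, relaxed molecules of the two sides at ωB97M-V/def2-TZVP//B3LYP-D3(BJ)/def2-SVP in the gas phase. The third comes to a reaction energy of -46.7 kcal/mol in electronic energy between the separate, relaxed molecules of the two sides at M06-2X/6-31G(d)//B3LYP-D3(BJ)/def2-SVP in the gas phase.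

That brings us back to your question, so take the barriers once more in the same order. In electronic energy in the gas phase, the change from B3LYP-D3(BJ)/def2-SVP to ωB97X-D/def2-SVP//B3LYP-D3(BJ)/def2-SVP raises the barrier, counted from the separated molecules, by 3.9 kcal/mol. For the next single point, in electronic energy in the gas phase, the change from B3LYP-D3(BJ)/def2-SVP to ωB97M-V/def2-TZVP//B3LYP-D3(BJ)/def2-SVP raises the barrier, counted from the separated molecules, by 4.4 kcal/mol. And for the third, in electronic energy in the gas phase, the change from B3LYP-D3(BJ)/def2-SVP to M06-2X/6-31G(d)//B3LYP-D3(BJ)/def2-SVP raises the barrier, counted from the separated molecules, by 3.7 kcal/mol.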